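Student: Somebody forecast this fragmentation from the drawn structures alone; how high is the barrier when `C[C:8]1(C)[C:9](=O)C[O:1][C:7]1=O` splits into `CC(C)=C=O` and `O=C1CO1`, and how far have the bonds moved at the transition state?

Tutor: On seeing these structures, the forecaster thought that the step should be strongly uphill. The forecaster reasoned that a three-membered ring with a carbonyl group in it would be a poor thing to make, and that the ketene on the other side would give little back. The two methyl groups on C8 should help a little, but they could not offset the cost at C9.

Let us read the drawing together before going on. The reactant is a five-membered ring. C8 carries two methyl groups and is bonded to both carbonyl carbons, C7 and C9. C7 is bonded to the ring oxygen O1, and O1 reaches C9 through a methylene. In this step C8-C9 breaks, C7-O1 breaks and C9-O1 forms. C8-C7 gains double-bond character and ends as the double bond of the ketene. O1, the methylene and C9 end up in the three-membered ring.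

Now back to the forecast. The forecaster reasoned that products lying so high above the reactant should give a late transition state, one that resembles the products. Both breaking bonds should be well stretched at that point. The forecaster expected C8-C9 to trail slightly because it would have to break against two carbonyl groups holding the electrons, but that reason is probably mistaken, since carbonyl groups placed like these usually make such a bond easier to break. The forecaster thought that the forming C9-O1 contact would assist the loss of C7-O1. The forecaster concluded that the barrier should belong to a saddle point that has paid for most of the climb to the products. The forecaster guessed one figure for the barrier and one length for each breaking bond.

Now we leave the drawing and turn to the calculation, one bond at a time.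

Take the carbon-carbon bond that is cut. Along the path one meets C8-C9 measuring 1.52 Å at the reactant end of the path and then C8-C9 measuring 1.90 Å at the transition state. The forecast of 2.10 Å for C8-C9 came out 0.20 Å too long.

The carbon-oxygen bond on the C7 side runs through C7-O1 measuring 1.36 Å at the reactant end of the path and then C7-O1 measuring 2.43 Å at the transition state. The forecast of 2.05 Å for C7-O1 came out 0.38 Å too short.

The bond that closes the small ring runs through C9-O1 measuring 1.62 Å and then C9-O1 measuring 1.33 Å at the product end of the path.

Lengths alone leave open how far each bond has come, and for that question bond orders are Wiberg bond orders in the IAO basis and charges are IAO charges, at B3LYP-D3(BJ)/def2-SVP. The bond order of C7-O1 at the transition state, 0.06, is smaller than that of C8-C9, 0.48. The forming bond carries a bond order of 0.60 for C9-O1 at the transition state, and the bond between the two ketene carbons carries a bond order of 1.29 for C8-C7.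

The charges give a second view of the same atoms. The ring oxygen carries -0.34 e on O1 at the reactant end of the path and then -0.55 e on O1 at the transition state. The path also places 0.37 e on C9 at the reactant end of the path and then 0.43 e on C9 at the transition state.

Next comes the sequence of events. The path runs in one stage. Along the path C7-O1 changes before C8-C9, and along the path C9-O1 lags behind C7-O1.

Progress can be put in percentages as well. C7-O1 has covered 95% of the way to its product bond order at the transition state. C8-C9 has covered 50% of the way to its product bond order, and C9-O1 has covered 55% of the way to its product bond order. The three forming and breaking bonds have made 67% of their change in bond order on average, and the calculation adds a synchronicity of 0.79 at the transition state. On the look of the transition state as a whole, the blind forecast that the transition state would be late holds: the saddle point is late.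

That leaves the energies of the step. Barriers are counted from the minimum at the reactant end of the path; unless something else is named they are given in electronic energy, in the gas phase, at M06-2X/def2-TZVP//B3LYP-D3(BJ)/def2-SVP. The step as a whole comes with a 58.0 kcal/mol reaction energy in electronic energy between the minima at the two ends of the path at M06-2X/def2-TZVP//B3LYP-D3(BJ)/def2-SVP in the gas phase. The climb to the saddle point comes out as a barrier in electronic energy above the minimum at the reactant end of the path at M06-2X/def2-TZVP//B3LYP-D3(BJ)/def2-SVP in the gas phase that comes to 88.3 kcal/mol. The blind forecast of 55.0 kcal/mol for the barrier in electronic energy above the minimum at the reactant end of the path at M06-2X/def2-TZVP//B3LYP-D3(BJ)/def2-SVP in the gas phase came out 33.3 kcal/mol too low.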